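What does it cost the oxygen anion of the substrate to pull an ethyl group off bromine? Let us put the step on the board as drawn: `CCCCOc1c(ccc(-c2nn[c:2]([O-:7])n2C)c1)OC.C[CH2:6][Br:3]>>c1(ccc(-c2nn[c:2](n2C)[O:7][CH2:6]C)cc1OCCCC)OC.[Br-:3]`.

The drawing shows a halide displacement at carbon by an aryloxide.

The substrate holds a five-membered ring of three nitrogens and two carbons. In that ring C2 bears O7, the atom with the negative charge, and both ring neighbours of C2 are nitrogens, one of them carrying a methyl group. In the bromoethane, C6 carries Br3, two hydrogens and a methyl group. One bond forms, O7-C6, and one breaks, C6-Br3. In the product O7 bears the ethyl group, and the negative charge sits on bromide.

That gives us some questions to work through. How long are the two reacting bonds at the transition state? How close to a straight line do O7, C6 and Br3 stand there? And what of C2-O7, which we draw as a single bond on both sides?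

We begin with the distances: the transition state has an O7-C6 distance of 2.05 Å and C6-Br3 at 2.47 Å at the saddle. Beside those we set a C6-Br3 distance of 1.98 Å at the start of the path and an O7-C6 distance of 1.46 Å at the end of the path. For the angle at C6 we read O7-C6-Br3 at 162° at the transition state.

Now the bonding, and here we note that GFN2-xTB provided charges and Wiberg bond orders. The saddle point shows a bond order of 0.30 for O7-C6 at the saddle point and a bond order of 0.50 for C6-Br3. On the ring side we find a bond order of 1.33 for C2-O7.

Which partner gives up charge? The substrate has given up charge at the transition state, and the bromoethane has taken up charge at the saddle point.

We come back to the cost, and for that we need an energy. Gas-phase free energy (low modes after Grimme, 1 atm and 298 K) is meant, counted from the complex of the two partners, except where stated. Both geometries and energies stem from OrbMol v2, a neural network potential. For this step the computation finds a barrier of 16.5 kcal/mol. A single initial conformer underlies the barrier. The potential stands in for ωB97M-V in def2-TZVPD.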